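Start with what hangs on the reacting atoms in `CCO[C@@]1(C)C[C@:1]2(C)[N:9]=[CH:7][C@H:6]1[N:2]=[N:4]2`. C1 carries a methyl group and is joined to a methylene carbon. C6 carries one hydrogen and is joined to a quaternary carbon, which holds an ethoxy group and a methyl group. C7 carries one hydrogen. N9, N2 and N4 carry no substituent. The methylene carbon and the quaternary carbon are bonded to each other, so they form one bridge between C1 and C6.

Note to self on the skeleton: C1 and C6 are the two bridgeheads, and three bridges of two atoms each run between them. One is that pair of carbons, one is N9 and C7, and the third is N2 and N4. Any two bridges, with the bridgeheads, close a six-membered ring.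

The whole change, labelled: `CCO[C@@]1(C)C[C@:1]2(C)[N:9]=[CH:7][C@H:6]1[N:2]=[N:4]2>>CCO[C@@]1(C)C[C:1](C)=[N:9][CH:7]=[CH:6]1.[N:2]#[N:4]`. Two bonds break, C1-N4 and N2-C6, and that takes the N2 and N4 bridge out of the skeleton as dinitrogen, `[N:2]#[N:4]`. N4-N2 goes from the double bond as drawn to a triple bond. In the part left behind, C1-N9 rises to a double bond, C7-N9 drops to a single bond, and C6-C7 rises to a double bond.

That part is `CCO[C@]1(C)[CH:6]=[CH:7][N:9]=[C:1](C)C1`, a six-membered ring with one nitrogen in it. Walking round the ring: C1, N9, C7, C6, the quaternary carbon, the methylene carbon, back to C1. The methyl group stays on C1, and C1 stays joined to the methylene carbon. C6 and C7 each keep their hydrogen. C6 stays joined to the quaternary carbon, which still holds both the ethoxy group and its methyl group.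

40 reactions that we have computed ourselves make up a card of this reaction's class: each, as drawn, a retro-Diels-Alder loss of dinitrogen from the bicyclic adduct of an azine and an alkene, each with a path that joins its two ends; all of them start from the adduct of a 1,2,4-triazine and a 1,1-disubstituted alkene. A barrier counts from the minimum at the reactant end of the path; all energies are electronic, at ωB97M-V/def2-TZVP//B3LYP-D3(BJ)/def2-SVP in the gas phase. On the card the middle eight tenths of the barriers run from 9.3 kcal/mol to 11.2 kcal/mol, around a median of 10.2 kcal/mol. Tried on its own members, each left out in turn, the median of the others misses the calculated barrier by 0.7 kcal/mol on the mean; 100% of these estimates lie within two kcal/mol. Made without this reaction, the estimate is 10.3 kcal/mol. The barrier from the calculation itself is 10.1 kcal/mol. This barrier lies inside the span in which eight of ten of the card's barriers lie. The estimate is 0.2 kcal/mol too high; this miss is smaller than the card's mean error, 0.7 kcal/mol. At the saddle point, for C1-N4 eight of ten of the card's reactions have 1.80 Å to 1.87 Å, the card estimates 1.82 Å, and the calculation gives 1.81 Å; for N2-C6 eight of ten of the card's reactions have 1.77 Å to 1.84 Å, the card estimates 1.82 Å, and the calculation gives 1.83 Å. As judged by how far its bonds have changed, the saddle point is early.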